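Begin at the two propyl chains of `c1[c:4]([c:6](-[c:7]2[n:5]c(C)c(N(CCC)CCC)c3[c:2]2cccc3)[cH:1]cc1Cl)[Cl:3]`, molecule A, and follow them to their shared nitrogen, which sits on a pyridine ring fused to a benzene ring; past the methyl group and N5 the walk reaches C7, where a dichlorophenyl ring hangs by the C6-C7 bond. Next to the axis of molecule A, C4 bears a chlorine, C1 bears a hydrogen, C2 belongs to a fused ring and N5 is bare. The step, each time, is the passage of two joined aromatic rings through a common plane. In the flat form of molecule A C4 lines up with N5, and C1 with C2. The energies and geometries stem from OrbMol v2, which is a neural network potential.

In `c1cc[cH:10][c:13](-[c:9]2[c:12]3c(=O)n(C)c(nc3o[n:11]2)-c2ccc(CN3CCCC3)cc2)[c:14]1[Cl:8]`, molecule B, the walk leaves a pyrrolidine ring, crosses a methylene link and a benzene ring, and enters a pyrimidinone with a methyl group on its ring nitrogen. Fused to that pyrimidinone is an isoxazole ring, and its C9 carries a chlorophenyl ring by the C13-C9 bond. Around C13-C9 of molecule B, C10 bears a hydrogen, C14 bears a chlorine, N11 is bare and C12 belongs to a fused ring. In the flat form of molecule B C14 lines up with N11, and C10 with C12.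

The walk through `CSc1[n:22][n:19](-[c:18]2[cH:15]ccc([c:17]2Cl)Cl)[c:16]2[n:21]c(C)[nH]c(=O)c12`, molecule C, opens at a methylthio group on a pyrazole ring. That ring is fused to a pyrimidinone bearing a carbonyl group, a ring hydrogen on nitrogen and a methyl group, and its N19 holds a dichlorophenyl ring by the N19-C18 bond. Around N19-C18 of molecule C, N22 is bare, C16 belongs to a fused ring, C15 bears a hydrogen and C17 bears a chlorine. In the flat form of molecule C C16 lines up with C15, and N22 with C17.

With these three edges drawn, how do the barriers rank?

Values are gas-phase electronic energy, counted from the first minimum. The first path to read gives a 2.9 kcal/mol barrier for molecule B. A single starting conformer stands behind each barrier. The angle between the two ring planes of molecule B goes from about 50° at the start to 0° at the saddle point and to about 50° at the end. At the saddle point, where C14 of molecule B meets N11, Cl8···N11 is down to 2.85 Å. The potential was trained to match ωB97M-V/def2-TZVPD.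

The pyrazole case passes through a saddle point 9.6 kcal/mol above the start for molecule C. The angle between the two ring planes of molecule C goes from about 65° at the start to 0° in the transition state and to about 65° at the end. On the edge where C16 of molecule C faces C15, the closest contact at the saddle point is N21···H15 at 2.07 Å. Each molecule has a single computed transition state here, and others may exist.

The isoquinoline case passes through a saddle point 18.5 kcal/mol above the start for molecule A. The twist of one ring against the other of molecule A goes from about 70° at the start to 12° at the saddle point and to about 75° at the end. Where C4 of molecule A passes N5, Cl3···N5 closes to 2.78 Å at the transition state. From the lowest barrier to the highest the order is molecule B, molecule C, molecule A. The end minus the start of molecule A is 0.7 kcal/mol, too little to call one the lower. The molecules differ in more than the groups beside the axis.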